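`CCOc1ccc(-[n:5]2[n:3][n:6][c:2](C)[n:1]2)cc1`

Notes for later, one step. On the ring of the reactant, a para-ethoxyphenyl group sits on N5 and a methyl group sits on C2, while N3, N6 and N1 carry nothing beyond their ring bonds. The reaction as drawn: `CCOc1ccc(-[n:5]2[n:3][n:6][c:2](C)[n:1]2)cc1>>CCOc1ccc([N-:5][N+:1]#[C:2]C)cc1.[N:3]#[N:6]`. As drawn, from left to right, this step is a loss of dinitrogen from a 2-substituted tetrazole to a nitrile imine.

Left side, one molecule: the tetrazole. Its ring has five atoms, four nitrogens and one carbon. Going round by labels, N5 is bonded to N3, N3 to N6, N6 to C2, C2 to N1, and N1 back to N5. Right side, two molecules. One is an open chain: the aryl group on N5, then N1, then C2, then the methyl group. The other is dinitrogen, made of N3 and N6 alone.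

Two bonds break. C2-N6 breaks, and N5-N3 breaks. N3 and N6 are neighbours in the ring, and these two breaks cut that pair out of it. On the product side no bond joins two atoms that were apart in the reactant. The drawing gives C2-N1 as a triple bond in the chain, and N3-N6 as the triple bond of dinitrogen. Formal charges appear in the chain: N5 carries the minus and N1 the plus. The tetrazole is drawn with no formal charges, and both sides are neutral overall.

Electronic energies in the gas phase are used throughout; reaction energies are differences between the separate, relaxed molecules of the two sides; only the level of the energy changes: the geometries are those of B3LYP-D3(BJ)/def2-SVP. For this step the calculation gives a reaction energy of 20.1 kcal/mol at M06-2X/def2-TZVP and of 24.2 kcal/mol at ωB97M-V/def2-TZVP: a shift of +4.1 kcal/mol. In this class, with 274 steps counted, shifts run from +3.0 kcal/mol to +5.4 kcal/mol in eight cases of ten, with a median of +3.6 kcal/mol; this step is among those counted and lies inside that span. As to a further step of the class, the class's rule gives its reaction energy at ωB97M-V/def2-TZVP as the one at M06-2X/def2-TZVP plus 3.6 kcal/mol, give or take 1.8 kcal/mol, as far as that span reaches from the median; such a margin covers the move from one level to the other and says nothing of the error left at the second. On this step: 20.1 kcal/mol plus 3.6 kcal/mol gives 23.7 kcal/mol; at ωB97M-V/def2-TZVP the calculation gives 24.2 kcal/mol, 0.5 kcal/mol away, inside the margin.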